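`NC(=O)/[CH:5]=[CH:6]\[NH:3]N`

The ring of atoms in which the bonds change is a ring of three at the saddle point, made up of N3, C5 and C6, in the step `NC(=O)/[CH:5]=[CH:6]\[NH:3]N>>NC(=O)[C@@H:5]1[CH-:6][N@@H+:3]1N`. In this step, as in every member of its class, a carbon-nitrogen bond forms and a carbon-carbon double bond becomes a single bond; the members are steps that start from one molecule, all from a public data set and recomputed here. The class takes in which changing bonds share an atom and leaves out all else in a structure; in size the members go up to 10 non-hydrogen atoms.

The reactant is an open chain with no ring. Its carbon-carbon double bond joins C5 to C6, and each of these two carbons carries one hydrogen. C5 bears the primary amide group, and C6 bears N3; as drawn, these two substituents stand cis across the double bond. N3 is a neutral nitrogen that carries one hydrogen and a terminal amino group. In the step, N3-C5 forms and C5-C6 drops to a single bond.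

The product holds a three-membered ring of two carbons and one nitrogen. N3 bears a formal positive charge, and C6 bears a formal negative charge and one hydrogen. C5 and N3 are both drawn as stereocentres. The two charges stand on the bonded atoms N3 and C6 and leave the molecule neutral overall.

Measured from the minimum at the reactant end of the path, the two barriers share one level, B3LYP-D3(BJ)/def2-SVP in the gas phase, which also gave geometries and harmonic frequencies; in this class one molecule passes through the saddle point. To the electronic barrier is added the change in zero-point energy, the energy that a molecule's vibrations keep even at absolute zero. For this step the calculation gives 84.7 kcal/mol in electronic energy and 83.3 kcal/mol with zero-point energy: its correction is -1.4 kcal/mol. The class is counted over 77 steps: their median correction is -2.0 kcal/mol, and four in five of them fall between -2.7 kcal/mol and -1.3 kcal/mol; the step told here lies inside that range. A margin of 0.7 kcal/mol around the electronic barrier less 2.0 kcal/mol took in at least four in five of these steps: keep it for a further step. Checked on this step itself: 82.7 kcal/mol from the rule, 83.3 kcal/mol from the calculation, a distance of 0.6 kcal/mol, inside the margin.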